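`CC(C)C[C:3]1=[CH:8][CH2:7][S:10](=O)(=O)[CH2:9][CH:5]=[CH:1]1`

An isobutyl group stands on the ring carbon C3, and the two methylene carbons C7 and C9 flank the sulfur S10 in the seven-membered ring of the reactant: `CC(C)C[C:3]1=[CH:8][CH2:7][S:10](=O)(=O)[CH2:9][CH:5]=[CH:1]1>>CC(C)C/[C:3]([CH:8]=[CH2:7])=[CH:1]/[CH:5]=[CH2:9].O=[S:10]=O`. The step drawn here, read from left to right, is a cheletropic loss of sulfur dioxide from a 2,7-dihydrothiepine 1,1-dioxide to a hexa-1,3,5-triene whose middle double bond is cis along the chain. S10 carries two oxygens, each drawn with a double bond, and is also bonded to C7 and C9. The six ring carbons form a chain from C7 through C8, C3, C1 and C5 to C9, and both ends of that chain are attached to S10. C8-C3 and C1-C5 are the double bonds of the chain, and a single bond, C3-C1, links them. C8, C1 and C5 each carry one hydrogen. In the step, C7-S10 and C9-S10 break, and S10 departs with both its oxygens as sulfur dioxide. C8-C3 drops to a single bond and C1-C5 drops to a single bond, while C7-C8, C3-C1 and C5-C9 each rise to a double bond. In the open-chain product C7 and C9 are terminal methylene carbons, and C3 bears the isobutyl group, a vinyl group made of C8 and C7, and the double bond to C1. In this class one molecule passes through the saddle point; its barriers here are measured from the reactant at its lowest located minimum, at B3LYP-D3(BJ)/def2-SVP, on that level's own geometries and harmonic frequencies, the gas ideal at 1 atm, 298.15 K. To reach a free energy of activation the electronic barrier is corrected for zero-point energy, for thermal enthalpy and, through minus the temperature times its change, for entropy. This step's barrier is 20.8 kcal/mol in electronic energy and 16.6 kcal/mol in free energy: a correction of -4.2 kcal/mol. -2.0 kcal/mol is the entropy term by itself: translation and nearly all rotation of the single molecule carry through to the saddle point unchanged. In the 109 steps counted for this class the median correction is -4.0 kcal/mol, four in five from -4.7 kcal/mol to -3.1 kcal/mol; this step's correction lies inside that range. The rule to carry over: electronic barrier less 4.0 kcal/mol gives the barrier in free energy, within 0.9 kcal/mol for at least four in five counted steps. Here: 16.8 kcal/mol with the median correction, 16.6 kcal/mol by the calculation: 0.2 kcal/mol apart, inside the margin. On the same geometries the more reliable ωB97M-V/def2-TZVP gives this step an electronic barrier of 37.1 kcal/mol.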